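`[Cl:7][C:3][Cl:8].CC[C:2]#[C:6]Cl`

Start with what you can read off the drawing. C3 is a carbon that carries two chlorines, Cl7 and Cl8, and nothing more. C2 and C6 are the two ends of a triple bond, with an ethyl group on C2 and a chlorine on C6. Here is the step as drawn: `[Cl:7][C:3][Cl:8].CC[C:2]#[C:6]Cl>>CC[C:2]1=[C:6](Cl)[C@:3]1([Cl:7])[Cl:8]`. As drawn, from left to right, this step is an addition of a singlet carbene to an alkyne (a cyclopropene forms). Which bonds must change? C3-C2 and C3-C6 form, so a three-membered ring closes, and C2-C6 drops to a double bond.

What should you look for from these structures alone? The forecaster pictured an electrophilic carbene that would attack the filled pi system with its empty orbital. It reasoned that the ethyl group would enrich C2 and that chlorine lone pairs could support an emerging cation at C6 with C3 binding to C2. The forecaster concluded that C3-C2 would form ahead of C3-C6. The forecaster reasoned that the two bonds would form at different rates, so the path should run in two stages. The forecaster argued that alkynes would hold their pi electrons tightly and that the chlorine on C6 would add to the barrier. The forecaster judged that an exothermic addition of an electrophilic carbene should have an early transition state.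

Now follow the calculation along the path. Barriers are counted from the complex of the two partners; unless something else is named they are given in electronic energy, in the gas phase, at B3LYP-D3(BJ)/def2-SVP. The bond orders are of Wiberg's kind, in the IAO basis and the charges are IAO charges. Where does the transition state lie? The transition state comes at 20% of the stretch of the path in which the bonds change. Check the two new bonds, C3-C2 and C3-C6, at that point: at 20% of the stretch of the path in which the bonds change the electronic energy at B3LYP-D3(BJ)/def2-SVP in the gas phase is 1.6 kcal/mol above the complex of the two partners, with C3-C2 at 2.62 Å (bond order 0.19), C3-C6 at 2.26 Å (0.23). How do the two compare there? At the transition state, C3-C6 and C3-C2 are about equally far along. The blind forecast that the transition state would be early holds: judged by how far the bond changes have come at the transition state, 18% on average (under 40% early, over 60% late), the transition state is early; the per cent of the stretch says where it lies on the way, which is another measure.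

How high is the climb, then? The calculation gives a 3.8 kcal/mol barrier in electronic energy above the complex of the two partners at ωB97M-V/def2-TZVP//B3LYP-D3(BJ)/def2-SVP in the gas phase. Right beside it stands a 1.6 kcal/mol barrier in electronic energy above the complex of the two partners at B3LYP-D3(BJ)/def2-SVP in the gas phase. The blind forecast of 9.0 kcal/mol for the barrier in electronic energy above the complex of the two partners at B3LYP-D3(BJ)/def2-SVP in the gas phase came out 7.4 kcal/mol too high.

Where along the stretch does each new bond reach the midpoint of its change? C3-C2 is half changed at 47% of the stretch of the path in which the bonds change, and C3-C6 is half changed at 38% of that stretch. On the sequence of these two bonds, the blind forecast that C3-C2 would change before C3-C6 along the path has the numbers leaning against it: they put C3-C6 ahead, though not by enough on every measure for a firm call. Do the bonds change in one go or one after the other? The forecast that the path would run in two stages does not hold: along the path the bonds change in one stage.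

Now return to C3-C2 and C3-C6: at 98% of the stretch of the path in which the bonds change the electronic energy at B3LYP-D3(BJ)/def2-SVP in the gas phase is 54.3 kcal/mol below the complex of the two partners, with C3-C2 at 1.66 Å (bond order 0.83), C3-C6 at 1.43 Å (1.05). At 98% of that stretch the path is not yet at its end: the energy there lies 16.6 kcal/mol above the minimum at the product end of the path. The step comes out with a reaction energy of -70.9 kcal/mol in electronic energy between the minima at the two ends of the path at B3LYP-D3(BJ)/def2-SVP in the gas phase.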